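`C[C:1](C)=[S+:6][O-:2].O=C/[CH:8]=[CH:5]/C(F)(F)F>>C[C:1]1(C)[S:6][O:2][C@H:8](C=O)[C@H:5]1C(F)(F)F`

`C[C:1](C)=[S+:6][O-:2].CO/[CH:5]=[CH:8]/C=O>>CO[C@H:5]1[C:1](C)(C)[S:6][O:2][C@@H:8]1C=O`

One class holds both reactions shown: taken from left to right as drawn, either one is a 1,3-dipolar cycloaddition of a sulfine (a thiocarbonyl oxide) to an alkene.

The trifluoromethyl member and the methoxy member share one molecule on the left-hand side, the sulfine: C1 carries two methyl groups and is double-bonded to S6, and S6 carries O2, with a positive formal charge on S6 and a negative one on O2. The second molecule on the left-hand side is, in each member, an alkene whose double bond joins C5 and C8, with a formyl group on C8. Each right-hand side is one neutral molecule built on a ring of five atoms, running C1, S6, O2, C8, C5 and back to C1. The right-hand side has two bonds that the left-hand side lacks: C1-C5 forms, and O2-C8 forms. C1-S6 drops to a single bond, C5-C8 drops to a single bond, and both formal charges are gone. The one group that is changed stands on C5: a trifluoromethyl group in the trifluoromethyl member, a methoxy group in the methoxy member. On each side of the reaction it sits directly on an atom whose bonds change, on the left-hand side as a substituent of the alkene, on the right-hand side as a substituent of the ring.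

The four reaction energies are computed at B3LYP-D3(BJ)/def2-SVP for the gas phase; both reaction energies are defined alike: the difference between the separate, relaxed molecules of the two sides, with the left-hand side subtracted; lower means more negative or less positive, and a lower member is named only where the two differ by more than 1.0 kcal/mol; reactants and products keep the structures optimised at B3LYP-D3(BJ)/def2-SVP, where their harmonic frequencies are computed as well; the conditions behind a free energy are an ideal gas at 1 atm for each molecule, and 298.15 K; both reactions join two molecules into one; the entropy lost with the free motion of two molecules enters only the free energy, with a plus sign.

Taken in electronic energy, the reaction energy is -38.7 kcal/mol in the trifluoromethyl member's case and -27.5 kcal/mol in the methoxy member's; the trifluoromethyl member's reaction energy is the lower of the two, by 11.2 kcal/mol.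

The trifluoromethyl member has a reaction energy of -19.6 kcal/mol in free energy, the methoxy member one of -10.5 kcal/mol; the two differ by 9.1 kcal/mol, with the trifluoromethyl member the lower.

The difference, the methoxy member's reaction energy less the trifluoromethyl member's, is itself a reaction energy: that of a formal exchange, the methoxy member's reaction run forwards and the trifluoromethyl member's run backwards.

From electronic energy to free energy, +19.1 kcal/mol is the shift of the trifluoromethyl member's reaction energy and +17.0 kcal/mol that of the methoxy member's; that takes the difference from +11.2 kcal/mol to +9.1 kcal/mol: a change of 2.1 kcal/mol.

Within the class (480 counted pairs from 376 reactions), one reaction energy shifts by 18.6 kcal/mol and a pair's difference by 0.5 kcal/mol (median sizes); in eight pairs out of ten the difference changes by 1.0 kcal/mol at most; for the 374 pairs that can be ranked in electronic energy, the ranking in free energy is the same in 337, reversed in none and too close to call in 37; this pair was itself counted.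

In the case of one more pair from this class, the difference in electronic energy is kept as the estimate in free energy, with 1.0 kcal/mol either way covering eight cases out of ten; of the 374 ranked pairs the ranking survives in 337; one reaction energy alone shifts by 18.6 kcal/mol in the median, at least double the 0.5 kcal/mol of a difference; what is measured is the change of the kind of energy, not the error of the harmonic treatment.

This pair: a change of 2.1 kcal/mol in the difference, outside the 1.0 kcal/mol that covers eight pairs in ten; in electronic energy as in free energy, the lower reaction energy belongs to the trifluoromethyl member.

How often such an estimate holds was counted on some computed cases of the class; for further cases it may hold less often.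

The def2-SVP basis is too small for the bonds of oxidised sulfur. The electronic reaction energies are better taken from ωB97M-V/def2-TZVP, which on the same geometries gives -31.4 kcal/mol for the trifluoromethyl member and -21.8 kcal/mol for the methoxy member.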